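What happens in `[C@]1(c2c(ccc([CH:7]=[O:6])c2C[C@@H]1O)C=C(C)C)(OC)C.C1(=C(N(C)[C:1]N1C)C)C.CO>>C[C@@]1(c2c(ccc([C@H:7]([O-:6])[c:1]3[n+](C)c(C)c(n3C)C)c2C[C@@H]1O)C=C(C)C)OC.CO`, and what is the barrier?

The drawing shows an addition of an N-heterocyclic carbene to an aldehyde, with methanol beside the oxygen.

Let us read the drawn structures. C7 is the aldehyde carbon: it carries O6 and one hydrogen, and it is attached to a six-membered ring of alternating double bonds. One ring carbon beside the attachment point bears a hydrogen, and the other bears the methylene group of a fused ring. That fused ring is five-membered and holds a methoxy group, a methyl group and a hydroxyl group. Across the six-membered ring stands an alkene side chain that ends in two methyl groups. On the other partner, C1 lies between two nitrogens, each with a methyl group. This ring is also five-membered, and its other two carbons each carry a methyl group. The methanol appears unchanged on both sides.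

C7-C1 forms, and C7-O6 becomes single. In the product O6 carries a formal negative charge, and the ring around C1 carries a formal positive charge on nitrogen.

How long is the new bond? The calculation yields C7-C1 of length 1.54 Å at the product end and C7-C1 measuring 2.07 Å at the saddle.

Wiberg bond orders were computed with GFN2-xTB. What does the saddle point show for the two bonds? The computed structure shows C7-C1 with a bond order of 0.38 at the saddle point, alongside C7-O6 with a bond order of 1.56.

Now the energies: how high is the climb, and how do the two sides compare?

The scale is gas-phase free energy (298 K and 1 atm, Grimme's treatment of low modes), from the starting minimum; at the reactant end the molecules form a single complex.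

A neural network potential named OrbMol v2 gave both energies and geometries. The potential imitates ωB97M-V/def2-TZVPD. A small network taught on like steps at the potential's target DFT level adjusted the electronic energies and left the geometries unchanged.

The calculation gives a barrier that comes to 6.9 kcal/mol. Across the step it finds a reaction energy of -2.2 kcal/mol from one end of the path to the other, with the products together as one complex. The start is one located arrangement of the partners, in one conformer, which need not be the lowest. The drawing leaves out a hydrogen bond from a hydroxyl hydrogen of the methanol to O6, present at all three points. Thermal terms were taken from the uncorrected potential.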